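I start from the drawing: `Br[c:8]1[cH:5][cH:2]o[cH:1]1.O=[N+]([O-])/[CH:9]=[CH:7]/C1CC1>>O=[N+]([O-])[C@H:9]1[C@@H:1]2O[C@@H:2]([CH:5]=[C:8]2Br)[C@@H:7]1C1CC1`. C1 and C2 are the two ring carbons bonded to the oxygen of the five-membered ring. The bromine sits on C8, right next to C1. C5 stands between C8 and C2 and carries a hydrogen. In the other molecule, C9 and C7 share the double bond. The nitro group sits on C9 and the cyclopropyl group on C7. So C1-C9 forms and C2-C7 forms. C7-C9 drops to a single bond. C2-C5 and C8-C1 each drop to a single bond, and C5-C8 rises to a double bond. The ring oxygen ends up as a bridge.

As drawn, from left to right, this step is a Diels-Alder reaction.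

Now to what one would expect from the structures alone. The forecaster reasoned that the nitro group would pull electron density out of the alkene. It reasoned that the ring oxygen would push density into its ring. The two partners should be well matched. The bromine on C8 should withdraw slightly and so raise the barrier. The forecaster expected a barrier somewhat under that of a plain hydrocarbon cycloaddition. It reasoned that two new sigma bonds in exchange for two pi bonds would normally release much energy. It thought that the lost ring stabilization and the oxygen bridge would take back a good part of that. The forecaster concluded that the adduct should lie moderately below the separated molecules.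

Now the energies. Unless something else is named, an energy here is an electronic energy at ωB97M-V/def2-TZVP on geometries from B3LYP-D3(BJ)/def2-SVP in the gas phase and a barrier is counted from the separated molecules.

The calculation gives a barrier of 18.8 kcal/mol at ωB97M-V/def2-TZVP//B3LYP-D3(BJ)/def2-SVP in the gas phase, in electronic energy, above the separated molecules. The blind forecast of 14.5 kcal/mol for the barrier in electronic energy above the separated molecules at ωB97M-V/def2-TZVP//B3LYP-D3(BJ)/def2-SVP in the gas phase was 4.3 kcal/mol too low.

I take zero-point energy next, and the step shows a barrier of 19.9 kcal/mol at ωB97M-V/def2-TZVP//B3LYP-D3(BJ)/def2-SVP in the gas phase, in electronic energy with zero-point energy, above the separated molecules. Enthalpy is my next kind, and here I find a barrier of 19.4 kcal/mol at ωB97M-V/def2-TZVP//B3LYP-D3(BJ)/def2-SVP in the gas phase, in enthalpy, above the separated molecules. At B3LYP-D3(BJ)/def2-SVP in the gas phase, enthalpy in place of electronic energy moves the barrier, counted from the separated molecules, by 0.6 kcal/mol: the two values count as about the same.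

Free energy comes next, and harmonic modes give a barrier of 33.7 kcal/mol at ωB97M-V/def2-TZVP//B3LYP-D3(BJ)/def2-SVP in the gas phase, in free energy (harmonic, 1 atm), above the separated molecules. At B3LYP-D3(BJ)/def2-SVP in the gas phase, free energy (harmonic, 1 atm) in place of electronic energy raises the barrier, counted from the separated molecules, by 14.9 kcal/mol. Low modes after Grimme give a barrier of 34.4 kcal/mol at ωB97M-V/def2-TZVP//B3LYP-D3(BJ)/def2-SVP in the gas phase, in free energy (low modes after Grimme, 1 atm), above the separated molecules.

I fix the standard state last. For a dissolved species, the standard state is the reference concentration at which its free energy is counted, in place of a reference pressure. On the molar scale, harmonic modes give a barrier of 31.8 kcal/mol at ωB97M-V/def2-TZVP//B3LYP-D3(BJ)/def2-SVP in the gas phase, in free energy (harmonic, 1 M), above the separated molecules. Low modes after Grimme give a barrier of 32.5 kcal/mol at ωB97M-V/def2-TZVP//B3LYP-D3(BJ)/def2-SVP in the gas phase, in free energy (low modes after Grimme, 1 M), above the separated molecules on that scale.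

Now I follow the step to its end. The path has a reaction energy of -9.8 kcal/mol at ωB97M-V/def2-TZVP//B3LYP-D3(BJ)/def2-SVP in the gas phase, in electronic energy, between the minima at the two ends of the path. The geometry method itself has a reaction energy of -3.4 kcal/mol at B3LYP-D3(BJ)/def2-SVP in the gas phase, in electronic energy, between the minima at the two ends of the path. I also count a reaction energy of -15.0 kcal/mol at ωB97M-V/def2-TZVP//B3LYP-D3(BJ)/def2-SVP in the gas phase, in electronic energy, between the separate, relaxed molecules of the two sides. The blind forecast of -12.5 kcal/mol for the reaction energy in electronic energy between the separate, relaxed molecules of the two sides at ωB97M-V/def2-TZVP//B3LYP-D3(BJ)/def2-SVP in the gas phase was 2.5 kcal/mol too high.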